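Which bonds must be broken and made in `C[CH:5]1[CH2:4][C:9](C)(C)[C:6]1(O)O>>C[CH:5]=[C:6](O)O.C[C:9](C)=[CH2:4]`, and what barrier does that step have in each of two kinds of calculation? A class here gathers steps in which the same bonds change; in this step two carbon-carbon bonds break and two carbon-carbon single bonds become double bonds; its fellow members are steps that start from one molecule, from two public data sets, recomputed here. Of a structure only the changing bonds, and which of them have an atom in common, decide on membership; 10 non-hydrogen atoms is the largest member's size. The bonds to break are C6-C9 and C5-C4, and these two bonds have no atom in common. The reactant `C[CH:5]1[CH2:4][C:9](C)(C)[C:6]1(O)O` is a cyclobutane: C5 is bonded to C4 and C6, and C9 is bonded to C4 and C6. C6 bears two hydroxyl groups and C9 bears two methyl groups, so neither of these adjacent ring carbons carries a hydrogen. C5 bears one methyl group and one hydrogen, and C4 is a methylene carbon with two hydrogens. C6-C5 rises to a double bond, and C9-C4 rises to a double bond. At the saddle point the reacting atoms C4, C5, C6 and C9 form a ring of four atoms. One product, `C[CH:5]=[C:6](O)O`, is an alkene in which C6 now bears its two hydroxyl groups as the substituents of a double-bonded carbon and C5 bears the methyl group and the hydrogen. The other product, `C[C:9](C)=[CH2:4]`, is an alkene with a double-bonded C9 that bears two methyl groups and a terminal methylene carbon C4. On geometries from B3LYP-D3(BJ)/def2-SVP throughout: electronic energies in the gas phase, with barriers from the minimum at the reactant end of the path. The barrier of this step: 85.6 kcal/mol at B3LYP/def2-SVP; 85.4 kcal/mol at B3LYP-D3(BJ)/def2-SVP; the move, -0.2 kcal/mol. The 67 steps of its class computed alike show -0.5 kcal/mol in the median for that change, eight of ten between -1.0 kcal/mol and -0.1 kcal/mol: this step lies inside that span. The class's median move is small, -0.5 kcal/mol, so it is the allowance that counts; what carries over to a next step computed alike is the barrier at B3LYP/def2-SVP plus the class's median, with an allowance of 0.5 kcal/mol, as an estimate of the barrier at B3LYP-D3(BJ)/def2-SVP: in the class itself that held for eight of ten or more of the steps. This step's own barriers, 85.6 kcal/mol at B3LYP/def2-SVP and 85.4 kcal/mol at B3LYP-D3(BJ)/def2-SVP, differ by 0.2 kcal/mol; with the median added the sum reads 85.1 kcal/mol and misses by 0.3 kcal/mol: within the allowance; for this one step adding the median widens the miss. This step is one of the 67 steps counted. This step's barrier is better taken from ωB97M-V/def2-TZVP, which on the same geometries gives 93.5 kcal/mol.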